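`CC[C:4](=[O:9])[CH-:1][N+:7]#[C:5]c1ccccc1OC>>CC[c:4]1[o:9][c:5](-c2ccccc2OC)[n:7][cH:1]1`

`CC[C:4](=[O:9])[CH-:1][N+:7]#[C:5]c1c(F)c(F)c(F)c(F)c1F>>CC[c:4]1[o:9][c:5](-c2c(F)c(F)c(F)c(F)c2F)[n:7][cH:1]1`

Read from left to right, both reactions drawn here are of one class: each is a ring closure of a C-acyl nitrile ylide to an oxazole.

The single change between the two structures is the group on C5: a 2-methoxyphenyl ring in the 2-methoxyphenyl member, a pentafluorophenyl ring in the pentafluorophenyl member. The remaining atoms of the reactant are the same in both. An ethyl group stands on the carbonyl carbon C4, which holds O9 by a double bond and is bonded to C1. C1 bears one hydrogen and the formal negative charge, and it is joined to N7. N7 bears the formal positive charge and is triply bonded to C5.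

In both members, C5-O9 forms and closes the ring, and no bond breaks as drawn. C4-O9 drops to a single bond. C5-N7, drawn triple in the reactant, is drawn double in the product. C1-C4 rises to a double bond.

The changed group sits directly on C5, an atom of the new bond. In the 2-methoxyphenyl member, the methoxy group stands on the ring position next to the carbon bonded to C5. In the pentafluorophenyl member, fluorine occupies all five remaining ring positions.

Each product is a neutral oxazole with a five-membered ring. That ring runs through O9, C5, N7, C1 and C4, with the ethyl group on C4, one hydrogen on C1 and the member's group on C5.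

Either member's barrier starts from the reactant at its lowest located minimum; both levels use one set of geometries, optimised at B3LYP-D3(BJ)/def2-SVP; which barrier is the lower is said only for gaps over 1.0 kcal/mol; the kind of energy and the medium stay the same throughout: electronic energy, in the gas phase.

At B3LYP-D3(BJ)/def2-SVP the calculation gives 1.2 kcal/mol for the 2-methoxyphenyl member and 2.7 kcal/mol for the pentafluorophenyl member; the gap is 1.5 kcal/mol, and the lower barrier is the 2-methoxyphenyl member's.

The 2-methoxyphenyl member's barrier stands at 1.4 kcal/mol and the pentafluorophenyl member's at 2.5 kcal/mol at B3LYP-D3(BJ)/def2-TZVP; between the two lies a gap of 1.1 kcal/mol, the 2-methoxyphenyl member being the lower.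

From B3LYP-D3(BJ)/def2-SVP to B3LYP-D3(BJ)/def2-TZVP the 2-methoxyphenyl member's barrier moves by +0.2 kcal/mol and the pentafluorophenyl member's by -0.2 kcal/mol; with its sign, as the pentafluorophenyl member's barrier less the 2-methoxyphenyl member's, the gap reads +1.5 kcal/mol and then +1.1 kcal/mol: a move of 0.4 kcal/mol.

With 39 pairs of 40 reactions of this class counted, by size, the median move is 0.3 kcal/mol for a barrier and 0.2 kcal/mol for a gap, and eight gaps of ten move by 0.5 kcal/mol or less; of the 22 pairs whose gap is called at B3LYP-D3(BJ)/def2-SVP, the order at B3LYP-D3(BJ)/def2-TZVP is the same in 21, the reverse in none and too close to call in 1; the count takes in this pair too.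

Turning to a further pair of the class, carry the gap over from B3LYP-D3(BJ)/def2-SVP to B3LYP-D3(BJ)/def2-TZVP unchanged and allow 0.5 kcal/mol, which covers eight cases of ten; a single barrier moves further, though by less than twice as much: 0.3 kcal/mol in the median against 0.2 kcal/mol; the 0.5 kcal/mol comes from the spread of the gaps' moves and says nothing of the error of either level.

This pair's gap moves by 0.4 kcal/mol, within the allowance of 0.5 kcal/mol; the pair's order holds: the 2-methoxyphenyl member has the lower barrier at B3LYP-D3(BJ)/def2-SVP and at B3LYP-D3(BJ)/def2-TZVP.

How often such an estimate holds was counted on some computed cases of the class; for further cases it may hold less often.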